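`CO[C:5]1=[C:6](Cl)[CH2:8][C:3](=O)[O:9][CH2:2]1>>CO[C:5]([C:6](Cl)=[CH2:8])=[CH2:2].O=[C:3]=[O:9]`

`CO[C:5]1=[C:6](O[Si](C)(C)C)[CH2:8][C:3](=O)[O:9][CH2:2]1>>CO[C:5]([C:6](O[Si](C)(C)C)=[CH2:8])=[CH2:2].O=[C:3]=[O:9]`

The pair shown is made of two reactions of a single class: from left to right as drawn, a retro-hetero-Diels-Alder loss of carbon dioxide from a 3,6-dihydro-2-pyranone to a diene each time.

The chloro member and the trimethylsiloxy member differ in one thing: the group on C6, a chlorine atom in the chloro member and a trimethylsiloxy group, bound through its oxygen, in the trimethylsiloxy member. On the left-hand side of each reaction stands one molecule, a six-membered ring that carries a carbonyl group and a ring oxygen. On the right-hand side stand two molecules, an open-chain diene and carbon dioxide. In both reactions C8-C3 and C2-O9 break, and the ring is gone. C3 with O9 and its carbonyl oxygen makes up the carbon dioxide; C8, C6, C5 and C2 make up the four-carbon chain of the diene. The right-hand side joins no two atoms that stand apart on the left-hand side. C8-C6, C5-C2 and O9-C3 each rise to a double bond, and C6-C5 drops to a single bond. The changed group therefore stands directly on an atom whose bonds change. On the left-hand side, C6 is a ring carbon between C5 and C8. On the right-hand side, C6 is an inner carbon of the diene, between C5 and the methylene end C8.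

The reaction energies compared are electronic ones, for the gas phase; the same structures, those optimised at B3LYP-D3(BJ)/def2-SVP, are used at both levels; lower means further towards the negative; at 1.0 kcal/mol or less apart, two reaction energies are too close to call; both reaction energies are defined alike: the difference between the separate, relaxed molecules of the two sides, with the left-hand side subtracted. The chloro member's reaction energy at B3LYP/def2-SVP amounts to -6.2 kcal/mol, the trimethylsiloxy member's to -7.4 kcal/mol; the difference comes to 1.2 kcal/mol, and the lower value belongs to the trimethylsiloxy member. The reaction energies at B3LYP-D3(BJ)/def2-SVP are -1.8 kcal/mol (the chloro member) and -2.1 kcal/mol (the trimethylsiloxy member); neither is named as the lower, since 0.3 kcal/mol is too close to call. Subtracting the chloro member's reaction energy from the trimethylsiloxy member's gives the energy of a formal exchange: the trimethylsiloxy member's reaction forwards, the chloro member's backwards. Between B3LYP/def2-SVP and B3LYP-D3(BJ)/def2-SVP the shifts in reaction energy are +4.4 kcal/mol for the chloro member, +5.3 kcal/mol for the trimethylsiloxy member; the difference reads -1.2 kcal/mol at B3LYP/def2-SVP and -0.3 kcal/mol at B3LYP-D3(BJ)/def2-SVP and so changes by 0.9 kcal/mol. The count for this class covers 387 pairs built from 306 reactions: by size, reaction energies shift by 4.5 kcal/mol in the median and differences change by 0.4 kcal/mol; eight in ten differences change by no more than 0.9 kcal/mol; a lower member can be named at B3LYP/def2-SVP in 276 pairs: at B3LYP-D3(BJ)/def2-SVP the same member is lower in 258, the other in none, and the call is too close in 18; this pair was itself counted. Given a further pair from this class, estimate the difference at B3LYP-D3(BJ)/def2-SVP by the one at B3LYP/def2-SVP; eight times out of ten the two lie within 0.9 kcal/mol; of the 276 ranked pairs the ranking survives in 258; one reaction energy alone shifts by 4.5 kcal/mol in the median, at least double the 0.4 kcal/mol of a difference; the counts compare one setting with the other and give no verdict on either level. This pair's own difference changes by 0.9 kcal/mol between the two settings, within the rule's 0.9 kcal/mol; and a ranking is possible at B3LYP/def2-SVP (the trimethylsiloxy member lower) but not at B3LYP-D3(BJ)/def2-SVP.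

How often such an estimate holds was counted on some computed cases of the class; for further cases it may hold less often.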